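The forecaster thought of a bridged lactone spanning a cyclohexene ring as soon as it saw the structures. The step as drawn: `COC(=O)[C:1]1=[CH:8][C@@H:7]2[C@H](C)[C@@H]([N+](=O)[O-])[C@H:2]1[O:3][C:5]2=O>>COC(=O)[C:1]1=[CH:2][C@H]([N+](=O)[O-])[C@@H](C)[CH:7]=[CH:8]1.O=[C:5]=[O:3]`. As drawn, from left to right, this step is a retro-Diels-Alder loss of carbon dioxide from the bicyclic adduct of a 2-pyrone and an alkene.

Reading the drawing, for my own later use. The carbocycle has six members. It runs through C1, C8, C7, the methyl-bearing carbon, the nitro-bearing carbon and C2, with the ester group on C1 and a double bond between C8 and C1. So C2 stands next to the nitro-bearing carbon, and C7 stands next to the methyl-bearing carbon. The bridge goes from C2 through O3 to the carbonyl carbon C5 and on to C7. Two bonds break, C7-C5 and C2-O3, and C5 leaves with O3 as carbon dioxide. C1-C2, C7-C8 and O3-C5 rise to double bonds, and C8-C1 drops to a single bond.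

The forecaster pictured both bonds breaking in one asynchronous step. It judged the carbon-oxygen bond intrinsically weaker and more polar than the carbon-carbon bond. It expected the carbonyl to stabilize the leaving oxygen. The forecaster concluded that C2-O3 would stretch well past its equilibrium value, with C7-C5 trailing it. Release of carbon dioxide should make the step exergonic and should pull the transition state early. The forecaster reasoned that both bonds would still have to lengthen and the ring would have to flatten. It concluded that the transition state would be central. The forecaster argued that the barrier would come from stretching two sigma bonds with the pi system only partly developed. The forecaster reasoned that conjugation of the new diene with the ester group on C1 would help drive the loss. It thought the nitro group would raise the barrier slightly by destabilizing positive character at C2.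

Now the calculation. Take C7-C5: the optimised structures give a C7-C5 distance of 1.53 Å at the reactant end of the path, then a C7-C5 distance of 1.83 Å at the transition state. The forecast of 1.95 Å for C7-C5 was 0.12 Å too long, which counts as a hit. Over on the oxygen side, the path starts with a C2-O3 distance of 1.44 Å at the reactant end of the path and reaches a C2-O3 distance of 2.11 Å at the transition state. The forecast of 2.10 Å for C2-O3 was 0.01 Å too short, which counts as a hit.

For the bonding, the bond orders are of Wiberg's kind, in the IAO basis and the charges are IAO charges, at B3LYP-D3(BJ)/def2-SVP. The two breaking bonds come out as C7-C5 with a bond order of 0.55 at the transition state and C2-O3 with a bond order of 0.30. Around the ring come C7-C8 with a bond order of 1.31, C1-C2 with a bond order of 1.38 and C8-C1 with a bond order of 1.37. The departing unit has O3-C5 with a bond order of 1.50. Oxygen O3 carries a charge of -0.34 e on O3 at the reactant end of the path, then a charge of -0.43 e on O3 at the transition state. Its partner C5 carries a charge of 0.51 e on C5 at the reactant end of the path, then a charge of 0.54 e on C5 at the transition state.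

How far have the bonds come? C7-C5 has covered 41% of the way to its product bond order, and C2-O3 has covered 67% of the way to its product bond order. On average the two breaking bonds stand at 54% of their change in bond order. The blind forecast that the transition state would be central holds: the saddle point is central. Along the path C2-O3 changes before C7-C5, and the path has a single stage.

That leaves the energy. Energies are given in free energy (harmonic, 1 atm) at ωB97M-V/def2-TZVP//B3LYP-D3(BJ)/def2-SVP in the gas phase, unless something else is named, and a barrier is counted from the minimum at the reactant end of the path. The step as a whole has a reaction energy in free energy (harmonic, 1 atm) between the minima at the two ends of the path at ωB97M-V/def2-TZVP//B3LYP-D3(BJ)/def2-SVP in the gas phase that comes to -12.9 kcal/mol. The climb comes out as a 36.6 kcal/mol barrier in free energy (harmonic, 1 atm) above the minimum at the reactant end of the path at ωB97M-V/def2-TZVP//B3LYP-D3(BJ)/def2-SVP in the gas phase. The blind forecast of 33.0 kcal/mol for the barrier in free energy (harmonic, 1 atm) above the minimum at the reactant end of the path at ωB97M-V/def2-TZVP//B3LYP-D3(BJ)/def2-SVP in the gas phase was 3.6 kcal/mol too low.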